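`N#CC[N:2]=[N+:4]=[N-:8].OC[C:3]#[CH:6]`

Which bonds have to be made and broken: N2-C6, N8-C3, and what else? Read the reaction as drawn: `N#CC[N:2]=[N+:4]=[N-:8].OC[C:3]#[CH:6]>>N#CC[n:2]1[n:4][n:8][c:3](CO)[cH:6]1`. As drawn, from left to right, this step is a 1,3-dipolar cycloaddition of an azide to an alkyne. Start with the azide, `N#CC[N:2]=[N+:4]=[N-:8]`. Its chain runs N2, N4, N8, with a formal positive charge on N4 and a formal negative charge on N8. N2 carries a methylene group, and that methylene carries the cyano group. What is the partner? It is propargyl alcohol, `[CH:6]#[C:3]CO`, with C3 and C6 as the two alkyne carbons. C6 is the terminal carbon and bears a hydrogen; C3 bears the hydroxymethyl group. Two bonds form: N2-C6 joins the substituted end of the azide to the terminal carbon, and N8-C3 joins the far end of the azide to the carbon with the hydroxymethyl group. What breaks? No atom leaves its partner. N2-N4, N4-N8 and C6-C3 are multiple bonds as drawn in the reactants, and you find all three again as bonds of the product, `N#CC[n:2]1[cH:6][c:3](CO)[n:8][n:4]1`. That product is a triazole, a five-membered ring of N2, N4, N8, C3 and C6. Every structure stays as optimised in the gas phase; a solvent model changes the energy alone; every barrier here is an electronic energy at B3LYP-D3(BJ)/def2-SVP; the zero of every barrier is the separated molecules. From a conductor-like polarizable continuum model of acetonitrile to the SMD (solvation model based on density) continuum model of acetonitrile this step's barrier goes from 14.0 kcal/mol to 12.6 kcal/mol: the change of model shifts the barrier by -1.4 kcal/mol. In the class as counted, 465 steps, the median shift of the barrier is -1.1 kcal/mol; eight of ten lie between -1.3 kcal/mol and -0.8 kcal/mol; this step belongs to those counted and lies below that span. When a further step of the class is taken up, the barrier in the conductor-like model of acetonitrile less 1.1 kcal/mol serves as the estimate of the one in the SMD model of acetonitrile; that estimate has a margin of 0.3 kcal/mol, the span's greatest distance from the median; the margin is as wide as the shift scatters in the class and says nothing of a model's accuracy. Taking this step as the case, 14.0 kcal/mol less 1.1 kcal/mol is 12.9 kcal/mol, beside 12.6 kcal/mol computed in the SMD model of acetonitrile, a distance of 0.3 kcal/mol, inside the margin; with nothing taken off the gap would be 1.4 kcal/mol; a step past the span's end nearer the median may still be inside the margin, which goes by the longer side.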